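Two bonds have to break in `N#Cc1cccc([C@:5]23O[C@H:9]([CH:7]=[CH:8]2)[C:1](C(F)(F)F)=[C:6]3C(F)(F)F)c1>>N#Cc1cccc(-[c:5]2o[cH:9][cH:7][cH:8]2)c1.FC(F)(F)[C:1]#[C:6]C(F)(F)F`: C5-C6 and C9-C1. No new bond joins atoms that were apart. As drawn, from left to right, this step is a retro-Diels-Alder loss of an alkyne from a 7-oxanorbornadiene to a furan. C5 carries the benzene ring with the cyano group, C1 and C6 each carry a trifluoromethyl group, and the oxygen bridges C5 and C9. In the ring that stays, C5-C8 rises to a double bond, C7-C9 rises to a double bond, and C8-C7 drops to a single bond. C1-C6 becomes the triple bond of the departing alkyne.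

As a chemist planning around this ring system, I want a number for that loss of alkyne, and I want to see how much that number depends on the level. The saddle point and the minima on both sides were optimised at B3LYP-D3(BJ)/def2-SVP; every other level here is a single point on those geometries. How high is the barrier, what is the reaction energy, and how far do the two numbers differ from one level to the next?

Unless something else is named, an energy here is an electronic energy at B3LYP-D3(BJ)/def2-SVP in the gas phase, and a barrier is counted from the reactant at its lowest located minimum. For this step the calculation gives a 28.8 kcal/mol barrier in electronic energy above the reactant at its lowest located minimum at B3LYP-D3(BJ)/def2-SVP in the gas phase. For the two sides it has a reaction energy of 19.7 kcal/mol in electronic energy between the separate, relaxed molecules of the two sides at B3LYP-D3(BJ)/def2-SVP in the gas phase.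

Start with the other level built on the same functional name. It yields a 29.6 kcal/mol barrier in electronic energy above the reactant at its lowest located minimum at B3LYP/6-31G(d)//B3LYP-D3(BJ)/def2-SVP in the gas phase, alongside a reaction energy of 10.3 kcal/mol in electronic energy between the separate, relaxed molecules of the two sides at B3LYP/6-31G(d)//B3LYP-D3(BJ)/def2-SVP in the gas phase. Going from B3LYP-D3(BJ)/def2-SVP to B3LYP/6-31G(d)//B3LYP-D3(BJ)/def2-SVP, in electronic energy in the gas phase, moves the barrier, counted from the reactant at its lowest located minimum, by 0.8 kcal/mol, which counts as about the same.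

Next come the three levels that share one basis set. The first of them yields a 32.7 kcal/mol barrier in electronic energy above the reactant at its lowest located minimum at PBE0-D3(BJ)/def2-TZVP//B3LYP-D3(BJ)/def2-SVP in the gas phase, alongside a reaction energy of 22.1 kcal/mol in electronic energy between the separate, relaxed molecules of the two sides at PBE0-D3(BJ)/def2-TZVP//B3LYP-D3(BJ)/def2-SVP in the gas phase. Going from B3LYP-D3(BJ)/def2-SVP to PBE0-D3(BJ)/def2-TZVP//B3LYP-D3(BJ)/def2-SVP, in electronic energy in the gas phase, raises the barrier, counted from the reactant at its lowest located minimum, by 3.9 kcal/mol.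

The second of the three yields a 31.4 kcal/mol barrier in electronic energy above the reactant at its lowest located minimum at M06-2X/def2-TZVP//B3LYP-D3(BJ)/def2-SVP in the gas phase, alongside a reaction energy of 16.9 kcal/mol in electronic energy between the separate, relaxed molecules of the two sides at M06-2X/def2-TZVP//B3LYP-D3(BJ)/def2-SVP in the gas phase. Going from B3LYP-D3(BJ)/def2-SVP to M06-2X/def2-TZVP//B3LYP-D3(BJ)/def2-SVP, in electronic energy in the gas phase, raises the barrier, counted from the reactant at its lowest located minimum, by 2.6 kcal/mol.

The third yields a 35.8 kcal/mol barrier in electronic energy above the reactant at its lowest located minimum at ωB97M-V/def2-TZVP//B3LYP-D3(BJ)/def2-SVP in the gas phase, alongside a reaction energy of 23.2 kcal/mol in electronic energy between the separate, relaxed molecules of the two sides at ωB97M-V/def2-TZVP//B3LYP-D3(BJ)/def2-SVP in the gas phase. Going from B3LYP-D3(BJ)/def2-SVP to ωB97M-V/def2-TZVP//B3LYP-D3(BJ)/def2-SVP, in electronic energy in the gas phase, raises the barrier, counted from the reactant at its lowest located minimum, by 7.0 kcal/mol.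

The remaining level has a basis set of its own. It yields a 35.4 kcal/mol barrier in electronic energy above the reactant at its lowest located minimum at ωB97X-D/6-311+G(d,p)//B3LYP-D3(BJ)/def2-SVP in the gas phase, alongside a reaction energy of 23.2 kcal/mol in electronic energy between the separate, relaxed molecules of the two sides at ωB97X-D/6-311+G(d,p)//B3LYP-D3(BJ)/def2-SVP in the gas phase. Going from B3LYP-D3(BJ)/def2-SVP to ωB97X-D/6-311+G(d,p)//B3LYP-D3(BJ)/def2-SVP, in electronic energy in the gas phase, raises the barrier, counted from the reactant at its lowest located minimum, by 6.6 kcal/mol.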